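Notes to self on the step `Cl[C:7]1=[CH:8][CH:1]=[CH:5]C1.COC(=O)[C:4](Cl)=[CH2:9]>>COC(=O)[C@:4]1(Cl)[C@H:5]2C[C@:7](Cl)([CH:8]=[CH:1]2)[CH2:9]1`. Start with what sits where. In the diene `Cl[C:7]1=[CH:8][CH:1]=[CH:5]C1` the ring has five atoms, and C7 carries a chlorine while C5 carries only hydrogen. In `[CH2:9]=[C:4](Cl)C(=O)OC` C4 bears both a chlorine and the methyl ester group, and C9 is a plain methylene end. C7-C9 forms and C5-C4 forms. C7-C8, C1-C5 and C9-C4 each drop to a single bond, and C8-C1 rises to a double bond. The reacting atoms make a ring of six atoms at the transition state, which is endo and has the ester carbonyl group s-cis to the reacting C9-C4 double bond. In the product both C4 and C7 have four non-hydrogen neighbours, each with a chlorine.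

The forecaster reasoned that the ester group would pull electron density from the alkene and make the pair react readily. It reasoned that the chlorine on C4 would add a weaker pull of the same kind. The forecaster thought the cyclic diene would need no reshaping before reacting. Against this, the two chlorinated quaternary carbons were expected to push the barrier up. For the reaction energy, the forecaster argued that trading two pi bonds for two sigma bonds should release a lot of energy, and that the bicyclic frame should take some of it back.

Convention for everything below: the level is ωB97M-V/def2-TZVP//B3LYP-D3(BJ)/def2-SVP in the gas phase and the energies are given in electronic energy, unless something else is named; a barrier is counted from the separated molecules. For the saddle point I get a barrier of 13.1 kcal/mol in electronic energy above the separated molecules at ωB97M-V/def2-TZVP//B3LYP-D3(BJ)/def2-SVP in the gas phase. The blind forecast of 16.0 kcal/mol for the barrier in electronic energy above the separated molecules at ωB97M-V/def2-TZVP//B3LYP-D3(BJ)/def2-SVP in the gas phase came out 2.9 kcal/mol too high. Across the whole step the calculation finds a -33.6 kcal/mol reaction energy in electronic energy between the separate, relaxed molecules of the two sides at ωB97M-V/def2-TZVP//B3LYP-D3(BJ)/def2-SVP in the gas phase. On that energy, the blind forecast of -33.0 kcal/mol for the reaction energy in electronic energy between the separate, relaxed molecules of the two sides at ωB97M-V/def2-TZVP//B3LYP-D3(BJ)/def2-SVP in the gas phase came out 0.6 kcal/mol too high, which counts as a hit.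

Now the kinds of energy, one after another. Going from electronic energy to electronic energy with zero-point energy at B3LYP-D3(BJ)/def2-SVP in the gas phase raises the barrier, counted from the separated molecules, by 1.5 kcal/mol. The enthalpy of activation is the enthalpy of the transition state minus that of the reactants, thermal terms included. Going from electronic energy to enthalpy at B3LYP-D3(BJ)/def2-SVP in the gas phase moves the barrier, counted from the separated molecules, by 0.9 kcal/mol, which counts as about the same. The free energy comes next: going from electronic energy to free energy (harmonic, 1 atm) at B3LYP-D3(BJ)/def2-SVP in the gas phase raises the barrier, counted from the separated molecules, by 15.4 kcal/mol. With the low modes treated and the standard state changed, the same saddle point has a barrier of 27.0 kcal/mol in free energy (low modes after Grimme, 1 M) above the separated molecules at ωB97M-V/def2-TZVP//B3LYP-D3(BJ)/def2-SVP in the gas phase.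

Then the levels on fixed geometries: keeping the structures of the saddle point and of the minima on both sides as B3LYP-D3(BJ)/def2-SVP gave them, the barrier in electronic energy above the separated molecules in the gas phase is 6.8 kcal/mol at B3LYP-D3(BJ)/def2-SVP, 7.0 kcal/mol at B3LYP-D3(BJ)/6-31G(d), 11.7 kcal/mol at ωB97X-D/def2-SVP and 13.1 kcal/mol at ωB97M-V/def2-TZVP. As a shift, set against B3LYP-D3(BJ)/def2-SVP, ωB97X-D/def2-SVP//B3LYP-D3(BJ)/def2-SVP raises the barrier, counted from the separated molecules, by 4.9 kcal/mol, both in electronic energy in the gas phase.

Solvent comes at the end of these notes. For acetonitrile, going from the gas phase to the SMD (solvation model based on density) continuum model of acetonitrile at B3LYP-D3(BJ)/def2-SVP, in electronic energy, moves the barrier, counted from the separated molecules, by 0.8 kcal/mol, which counts as about the same. For toluene, going from the gas phase to the SMD (solvation model based on density) continuum model of toluene at B3LYP-D3(BJ)/def2-SVP, in electronic energy, raises the barrier, counted from the separated molecules, by 1.1 kcal/mol.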